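How far apart do the two kinds of calculation put the barrier of `C[B:7](C)[C@H:5]1[CH:1]=[CH:4][CH:2]=[C:8]1c1cccc(C#N)c1>>C[B:7](C)[C@@:8]1(c2cccc(C#N)c2)[CH:5]=[CH:1][CH:4]=[CH:2]1`, and what should I allow for on a next step of the same class?

Let us begin with the bonds: B7-C8 has to form, and B7-C5 has to break. As drawn, from left to right, this step is a [1,5]-sigmatropic shift of a boryl group around a cyclopentadiene ring.

Now take the reactant piece by piece. Its core is a five-membered carbon ring that runs C5, C1, C4, C2, C8 and back to C5. As drawn, this ring has one double bond between C1 and C4 and another between C2 and C8. C5 is the one saturated ring carbon, and it carries a hydrogen and the boron atom B7. B7 has three bonds, to C5 and to two methyl groups, and it bears no formal charge. C8 is directly bonded to C5 and carries no hydrogen. Its substituent is a phenyl ring with a cyano group meta to the point of attachment. C1, C4 and C2 each carry one hydrogen.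

In this step the boron atom leaves C5 for the adjacent ring carbon C8, keeping both methyl groups, and the double bonds of the ring are redrawn. C5-C1 rises to a double bond, and C2-C4 rises to a double bond. C8-C2 drops to a single bond, and C4-C1 drops to a single bond.

The product is again a cyclopentadiene. Its saturated ring carbon is now C8, which bears both the boron atom and the cyano-substituted phenyl ring, while C5 keeps its hydrogen as a doubly bonded ring carbon.

Barriers from the reactant at its lowest located minimum, in electronic energy, in the gas phase, on geometries optimised at B3LYP-D3(BJ)/def2-SVP.

This step's barrier is 9.7 kcal/mol at B3LYP-D3(BJ)/def2-SVP and 7.5 kcal/mol at ωB97M-V/def2-TZVP: it moves by -2.2 kcal/mol.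

The class's own record, 44 steps computed alike: a median move of -1.2 kcal/mol, eight of ten from -2.3 kcal/mol to -0.5 kcal/mol: this step lies inside that span.

What to allow for on a next step of this class computed alike: 1.1 kcal/mol around the barrier at B3LYP-D3(BJ)/def2-SVP with the class's median added, as in eight of ten or more of these steps.

On this step itself 9.7 kcal/mol with the median added gives 8.5 kcal/mol, 1.0 kcal/mol from the 7.5 kcal/mol at ωB97M-V/def2-TZVP: within that allowance; with nothing added the two barriers lie 2.2 kcal/mol apart; this step is one of the 44 steps counted.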